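I start with the groups on the reacting atoms in this drawing: `C[C:8]#[N+:5][N-:3]c1ccc([N+](=O)[O-])cc1.COC(=O)[C:7]#[N:2]>>COC(=O)[c:7]1[n:3](-c2ccc([N+](=O)[O-])cc2)[n:5][c:8](C)[n:2]1`. Partner A is `C[C:8]#[N+:5][N-:3]c1ccc([N+](=O)[O-])cc1`, which bears N3, N5 and C8, and partner B is `COC(=O)[C:7]#[N:2]`, which bears N2 and C7. C8 carries a methyl group. N3 carries a phenyl ring with a nitro group opposite the point of attachment. N5 sits between C8 and N3 and carries no group of its own. The formal plus charge stands on N5, the formal minus charge on N3. In partner B, C7 carries the methyl ester group, and N2 is the bare end of the cyano group. The step drawn here, read from left to right, is a 1,3-dipolar cycloaddition of a nitrile imine to a cyano group.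

Two bonds must form: C8-N2 and N3-C7. On the left, C8-N5 and N2-C7 are drawn as triple bonds. The product is a five-membered ring. Now my questions. How long are the new bonds at the saddle point? How far has each one come? Where does that point lie between the two ends?

I go to the saddle point. It has a single imaginary frequency of 332i cm-1, and the path runs in one stage. The optimised structure shows lengths of 2.09 Å for C8-N2 and 2.31 Å for N3-C7 at the transition state. For scale, I take C8-N2 measuring 1.37 Å at the product end of the path and N3-C7 measuring 1.37 Å. Next I want bonding, beyond distance. Bond orders are Wiberg bond orders in the IAO basis and charges are IAO charges, at B3LYP-D3(BJ)/def2-SVP. At the saddle point I read C8-N2 with a bond order of 0.28 at the transition state and N3-C7 with a bond order of 0.19. The two drawn triple bonds stand at C8-N5 with a bond order of 2.15 and N2-C7 with a bond order of 2.61. C8-N2 has covered 22% of the way to its product bond order. N3-C7 has covered 15% of the way to its product bond order. I also note a synchronicity of 0.82 at the transition state. The transition state is early.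

Now I turn to energies. Unless something else is named, an energy here is a free energy (harmonic, 1 atm) at ωB97X-D/def2-TZVP on geometries from B3LYP-D3(BJ)/def2-SVP in the gas phase and a barrier is counted from the complex of the two partners. Which partner pays for bending into shape? The electronic distortion energy of partner B at B3LYP-D3(BJ)/def2-SVP in the gas phase, 2.1 kcal/mol, is smaller than that of partner A, 14.2 kcal/mol. Opposite that cost I set an electronic interaction energy of -19.2 kcal/mol between the two distorted partners at the transition state at B3LYP-D3(BJ)/def2-SVP in the gas phase. How high is the climb? The calculation gives a barrier of 14.1 kcal/mol at ωB97X-D/def2-TZVP//B3LYP-D3(BJ)/def2-SVP in the gas phase, in free energy (harmonic, 1 atm), above the complex of the two partners. Where does the step end? I finish with a reaction energy of -64.9 kcal/mol at ωB97X-D/def2-TZVP//B3LYP-D3(BJ)/def2-SVP in the gas phase, in free energy (harmonic, 1 atm), between the minima at the two ends of the path.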